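`C=[CH:5]O.O=[C:9]=[N:4]O`

C9-C5, N4-H5 and C5-H5 are the bonds to look for in `C=[CH:5]O.O=[C:9]=[N:4]O>>C=[C:5](O)[C:9](=O)[NH:4]O`. Sorted by what happens to the bonds, this step stands with steps that start from two molecules, from a public data set, recomputed at one level, in which likewise a carbon-carbon bond forms, a hydrogen-nitrogen bond forms, a carbon-hydrogen bond breaks and a carbon-nitrogen double bond becomes a single bond. For the class it counts which bonds change and which of them share an atom, nothing else in the molecules; no member has more than 10 non-hydrogen atoms.

What does each molecule bring to these bonds? The first molecule is ethenol, a carbon-carbon double bond with a methylene end at one carbon and C5 at the other. C5 carries a hydroxy group and the hydrogen H5. The second molecule is an isocyanate with a hydroxy group on its nitrogen. Its C9 stands between a doubly bonded oxygen and N4, and N4 bears that hydroxy group and no hydrogen.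

Which atoms change partners? C5-H5 breaks, and H5 passes to N4, where N4-H5 forms. In the same step C9-C5 forms, joining the two molecules, and N4-C9 drops to a single bond. At the saddle point C5, H5, N4 and C9 make up a ring of four atoms.

What is new in the product? It is a single molecule, an amide: C5 now bears the carbonyl carbon C9 where H5 stood, and N4 bears the former H5 next to its hydroxy group.

In this class two molecules meet at the saddle point; level, geometries and harmonic frequencies: B3LYP-D3(BJ)/def2-SVP, gas phase; both barriers count from the separated molecules. No vibration is ever at rest; what all of them keep at absolute zero is the zero-point energy, and its change enters the barrier. The electronic barrier of this step, 43.8 kcal/mol, becomes 41.8 kcal/mol with zero-point energy: the correction amounts to -2.0 kcal/mol. The class is counted over 75 steps: their median correction is -1.8 kcal/mol, and four in five of them fall between -2.5 kcal/mol and -0.5 kcal/mol; the step told here lies inside that range. On a further step of the class take 1.8 kcal/mol off the electronic barrier and keep a margin of 1.3 kcal/mol: that held in at least four of five counted steps. The rule's answer for this step is 42.0 kcal/mol, the calculated barrier 41.8 kcal/mol; they part by 0.2 kcal/mol: inside the margin.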